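`Fc1ccc([N:6]=[N+:2]=[N-:9])cc1.NC(=O)[CH:7]=[CH2:8]`

Let us start at the board with the bonds. N6-C7 forms and N9-C8 forms. That is all the making there is, and as drawn nothing breaks outright. C7-C8, the double bond of the alkene, drops to a single bond, and so does N6-N2 in the azide. The azide is `Fc1ccc([N:6]=[N+:2]=[N-:9])cc1`: N6 carries the fluorophenyl ring, N2 is the central nitrogen with the positive formal charge, N9 is the terminal nitrogen with the negative one. The alkene is `NC(=O)[CH:7]=[CH2:8]`: C7 carries the amide group, C8 is the methylene end. So the aryl-bearing nitrogen joins the amide-bearing carbon, and the terminal nitrogen joins the methylene carbon. The product is `NC(=O)[C@H:7]1[N:6](c2ccc(F)cc2)[N:2]=[N:9][CH2:8]1`, a five-membered ring as drawn, with the formal charges gone. At the saddle point the reacting atoms N6, N2, N9, C8 and C7 form a ring of five atoms, and the amide carbonyl group is s-trans to the reacting C7-C8 double bond.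

Now we need an energy, and with it a convention. We say it once: unless something else is named, an energy here is an electronic energy at B3LYP-D3(BJ)/def2-SVP in the gas phase, and a barrier is counted from the separated molecules. The saddle point and the minima on both sides are optimised there, and every other level we write up is a single point on those geometries.

How high is the climb at the geometry's own level, and what does the ring closure give back? For the climb we write a barrier of 11.0 kcal/mol in electronic energy above the separated molecules at B3LYP-D3(BJ)/def2-SVP in the gas phase. For the whole step we write a -28.6 kcal/mol reaction energy in electronic energy between the separate, relaxed molecules of the two sides at B3LYP-D3(BJ)/def2-SVP in the gas phase.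

What does each other level make of the same saddle point? We keep the name of the first level's functional and take the other basis set. This gives a barrier of 9.2 kcal/mol in electronic energy above the separated molecules at B3LYP-D3(BJ)/6-31G(d)//B3LYP-D3(BJ)/def2-SVP in the gas phase. As for the shift, set against B3LYP-D3(BJ)/def2-SVP, B3LYP-D3(BJ)/6-31G(d)//B3LYP-D3(BJ)/def2-SVP lowers the barrier, counted from the separated molecules, by 1.8 kcal/mol, both in electronic energy in the gas phase. The step as a whole has a -30.3 kcal/mol reaction energy in electronic energy between the separate, relaxed molecules of the two sides at B3LYP-D3(BJ)/6-31G(d)//B3LYP-D3(BJ)/def2-SVP in the gas phase.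

Next on the board comes the level that shares the basis set of the geometry. Here we find a barrier of 15.4 kcal/mol in electronic energy above the separated molecules at ωB97X-D/def2-SVP//B3LYP-D3(BJ)/def2-SVP in the gas phase. In the column of shifts, set against B3LYP-D3(BJ)/def2-SVP, ωB97X-D/def2-SVP//B3LYP-D3(BJ)/def2-SVP raises the barrier, counted from the separated molecules, by 4.4 kcal/mol, both in electronic energy in the gas phase. Beside it stands a -35.6 kcal/mol reaction energy in electronic energy between the separate, relaxed molecules of the two sides at ωB97X-D/def2-SVP//B3LYP-D3(BJ)/def2-SVP in the gas phase.

Two levels remain, one functional name with two basis sets. The computed value for one of them is a barrier of 14.5 kcal/mol in electronic energy above the separated molecules at M06-2X/6-31G(d)//B3LYP-D3(BJ)/def2-SVP in the gas phase. For its shift, set against B3LYP-D3(BJ)/def2-SVP, M06-2X/6-31G(d)//B3LYP-D3(BJ)/def2-SVP raises the barrier, counted from the separated molecules, by 3.5 kcal/mol, both in electronic energy in the gas phase. Its entry for the step is a -35.6 kcal/mol reaction energy in electronic energy between the separate, relaxed molecules of the two sides at M06-2X/6-31G(d)//B3LYP-D3(BJ)/def2-SVP in the gas phase.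

For the remaining level the calculation yields a barrier of 16.8 kcal/mol in electronic energy above the separated molecules at M06-2X/6-311+G(d,p)//B3LYP-D3(BJ)/def2-SVP in the gas phase. The step comes with a -31.9 kcal/mol reaction energy in electronic energy between the separate, relaxed molecules of the two sides at M06-2X/6-311+G(d,p)//B3LYP-D3(BJ)/def2-SVP in the gas phase. And for the shift, set against B3LYP-D3(BJ)/def2-SVP, M06-2X/6-311+G(d,p)//B3LYP-D3(BJ)/def2-SVP raises the barrier, counted from the separated molecules, by 5.8 kcal/mol, both in electronic energy in the gas phase.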